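What barrier and what transition state belong to the step `Cc1ccc[n:9]c1.N#C[CH2:1][Br:6]>>Cc1ccc[n+:9]([CH2:1]C#N)c1.[Br-:6]`?

On seeing the structures, the forecaster thought that N9 would attack C1 from the back while bromide left. As drawn, from left to right, this step is a Menshutkin-type alkylation of an azine at nitrogen by an alkyl halide. Partner A is `Cc1ccc[n:9]c1`, which bears N9, and partner B is `N#C[CH2:1][Br:6]`, which bears C1 and Br6. Partner A is a six-membered ring in which one ring carbon separates N9 from the carbon that bears the methyl group. In partner B, C1 is a methylene carbon between the cyano group and Br6. N9-C1 forms, C1-Br6 breaks, and the drawn products are a ring cation with a formal positive charge on N9 and a free bromide anion.

The forecaster reasoned that the cyano group would make C1 more electrophilic. The methyl group was thought to raise the nucleophilicity of N9 a little. The forecaster reasoned that bromide would be a good leaving group with a weak bond to carbon. From these points one would expect a barrier below that of an unactivated alkyl bromide. The forecaster expected a partly formed N9-C1 bond at the transition state, somewhat longer than the final bond. The forecaster also expected C1-Br6 to be clearly stretched from its starting length. The forecaster reasoned that the step would separate charge and that the continuum would bring the ion pair down. The forecaster judged that bond breaking and bond making should be comparably advanced and that the transition state should be central.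

Now to the calculation, beginning with the geometry. The located transition state has a single imaginary frequency of 459i cm-1. The path has a single stage. Both changing bonds take part in that motion: N9-C1 makes up 52% of the stretching of the two forming and breaking bonds in the imaginary mode, and C1-Br6 makes up 48% of the stretching of the two forming and breaking bonds in the imaginary mode. The arrangement around C1 shows an angle N9-C1-Br6 of 172° at the transition state.

Next come the two lengths. For the bond that must break, the calculation sets C1-Br6 at 1.98 Å at the reactant end of the path against C1-Br6 at 2.44 Å at the transition state. The forecast of 2.45 Å for C1-Br6 was 0.01 Å too long, which counts as a hit. On the forming side, the optimised structure shows N9-C1 at 2.15 Å. The forecast of 2.10 Å for N9-C1 was 0.05 Å too short, which counts as a hit. The same bond finishes as N9-C1 at 1.48 Å at the product end of the path.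

How far has each bond come? Here charges are IAO charges and bond orders are Wiberg bond orders in the IAO basis. The transition state carries N9-C1 with a bond order of 0.33 at the transition state and C1-Br6 with a bond order of 0.49. In terms of progress, N9-C1 has covered 33% of the way to its product bond order, and C1-Br6 has covered 49% of the way to its product bond order. On average the two forming and breaking bonds stand at 41% of their change in bond order. The blind forecast that the transition state would be central holds: this is a central transition state.

The charges are best read in pairs, one from each of two points on the path. At the ring nitrogen the pair is N9 with a charge of -0.30 e at the reactant end of the path and N9 with a charge of -0.17 e at the transition state. At the methylene carbon the pair is C1 with a charge of -0.29 e at the reactant end of the path and C1 with a charge of -0.17 e at the transition state. At the bromine the pair is Br6 with a charge of -0.06 e at the reactant end of the path and Br6 with a charge of -0.52 e at the transition state.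

The energies remain. Energies are given in electronic energy at B3LYP-D3(BJ)/ma-def2-SVP (with p functions on hydrogen) in a conductor-like polarizable continuum model of acetonitrile, unless something else is named, and a barrier is counted from the separated molecules; the geometries were optimised in that medium too. For the frontier orbitals of the two partners, the gap from the HOMO of partner A to the LUMO of partner B, 5.4 eV, is smaller than the gap from the HOMO of partner B to the LUMO of partner A, 7.1 eV. From one end of the step to the other, the calculation has a reaction energy in electronic energy between the separate, relaxed molecules of the two sides at B3LYP-D3(BJ)/ma-def2-SVP (with p functions on hydrogen) in a conductor-like polarizable continuum model of acetonitrile that comes to -20.2 kcal/mol. Reaching the geometry of the transition state costs each partner energy of its own. The electronic distortion energy of partner B at B3LYP-D3(BJ)/ma-def2-SVP (with p functions on hydrogen) in a conductor-like polarizable continuum model of acetonitrile, 21.9 kcal/mol, is larger than that of partner A, 0.4 kcal/mol. Against that cost stands an electronic interaction energy of -13.5 kcal/mol between the two distorted partners at the transition state at B3LYP-D3(BJ)/ma-def2-SVP (with p functions on hydrogen) in a conductor-like polarizable continuum model of acetonitrile. The answer to the opening question on the climb is an 8.8 kcal/mol barrier in electronic energy above the separated molecules at B3LYP-D3(BJ)/ma-def2-SVP (with p functions on hydrogen) in a conductor-like polarizable continuum model of acetonitrile. The blind forecast of 17.0 kcal/mol for the barrier in electronic energy above the separated molecules at B3LYP-D3(BJ)/ma-def2-SVP (with p functions on hydrogen) in a conductor-like polarizable continuum model of acetonitrile was 8.2 kcal/mol too high. With the geometries unchanged, a better level, ωB97M-V/def2-TZVP, gives this step a barrier of 16.8 kcal/mol and a reaction energy of -14.3 kcal/mol.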